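`C[C:7]#[CH:8].c1coc([S:2][OH:9])c1>>C[C:7](=[CH2:8])[S@:2](c1ccco1)=[O:9]`

`C[C:7]#[CH:8].C1CCC([S:2][OH:9])C1>>C[C:7](=[CH2:8])[S@:2](C1CCCC1)=[O:9]`

Taken from left to right as drawn, the one reaction is a syn addition of a sulfenic acid to an alkyne over five centres, giving the vinyl sulfoxide and so is the other.

The single change between the two structures is the group on S2: a 2-furyl ring in the 2-furyl member, a cyclopentyl ring in the cyclopentyl member. The 2-furyl ring is built from four carbons and one oxygen, the cyclopentyl ring from five carbons. On the left-hand side of each reaction stand two molecules: the terminal alkyne, with a methyl group on C7 and a hydrogen on C8, and the sulfenic acid, in which S2 is bonded to O9 and O9 carries H9. On the right-hand side stands one molecule, the vinyl sulfoxide, with a methylene end at C8. For both members, C8-H9 forms, C7-S2 forms and O9-H9 breaks. C8-C7 is drawn triple on the left-hand side and double on the right-hand side, while S2-O9 is drawn single on the left-hand side and double on the right-hand side. The changed group is attached directly to S2, one of the atoms whose bonds change. On the left-hand side, S2 links the ring to O9; on the right-hand side, S2 links the ring to both O9 and C7.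

The four reaction energies are electronic energies, computed at B3LYP-D3(BJ)/def2-SVP; reaction energies are ranked with their signs, the more negative being the lower, and not ranked at 1.0 kcal/mol or less apart; right-hand side less left-hand side, taken between the separate, relaxed molecules of the two sides: that is either member's reaction energy; reactants and products keep their gas-phase structures, and the solvent model is applied to these in a single-point calculation. The 2-furyl member has a reaction energy of -20.1 kcal/mol in the gas phase, the cyclopentyl member one of -27.5 kcal/mol: the cyclopentyl member is lower in reaction energy by 7.4 kcal/mol. The reaction energies in a conductor-like polarizable continuum model of acetonitrile are -17.9 kcal/mol (the 2-furyl member) and -26.6 kcal/mol (the cyclopentyl member), so that the cyclopentyl member lies 8.7 kcal/mol lower. The difference, the cyclopentyl member's reaction energy less the 2-furyl member's, is itself a reaction energy: that of a formal exchange, the cyclopentyl member's reaction run forwards and the 2-furyl member's run backwards. As the medium changes, the 2-furyl member's reaction energy shifts by +2.2 kcal/mol, the cyclopentyl member's by +0.9 kcal/mol; with its sign, the difference is -7.4 kcal/mol before and -8.7 kcal/mol after the change, 1.3 kcal/mol apart. The count for this class covers 217 pairs built from 172 reactions: one reaction energy shifts by 0.7 kcal/mol and a pair's difference by 0.5 kcal/mol (median sizes); in eight pairs out of ten the difference changes by 0.9 kcal/mol at most; 144 pairs can be ranked in the gas phase, and in the conductor-like model of acetonitrile the ranking is unchanged in 133, reversed in none and lost, as too close, in 11; this pair is part of that count. Given a further pair from this class, estimate the difference in the conductor-like model of acetonitrile by the one in the gas phase; eight times out of ten the two lie within 0.9 kcal/mol; the lower member stays the lower in 133 of 144 pairs that can be ranked; for a single reaction energy the median shift is 0.7 kcal/mol, above the difference's 0.5 kcal/mol yet under two times that; whether the continuum model is right in itself, these counts do not say. In this pair the difference changes by 1.3 kcal/mol, outside the rule's 0.9 kcal/mol; in the gas phase as in the conductor-like model of acetonitrile, the lower reaction energy belongs to the cyclopentyl member.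

How often such an estimate holds was counted on some computed cases of the class; for further cases it may hold less often.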